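The question is which bonds change in `CN(C)C(=O)[C:9]1=[CH:1][C@@H:7]2[C:4](=O)[O:3][C@H:6]1[C:11](C(F)(F)F)=[CH:8]2>>O=[C:4]=[O:3].CN(C)C(=O)[c:9]1[cH:6][c:11](C(F)(F)F)[cH:8][cH:7][cH:1]1`, and how high the barrier of that step is. The step drawn here, read from left to right, is a retro-Diels-Alder loss of carbon dioxide from the bicyclic adduct of a 2-pyrone and an alkyne. The groups at the reacting atoms can be read off the drawing: the dimethylamide group stands on C9, the trifluoromethyl group stands on C11, and both of these carbons are bonded to C6. C1 and C8 each bear one hydrogen, and both are bonded to C7. C6 and C7 are the bridgeheads of the reactant, and each bears one hydrogen. Three bridges of two atoms join them: C9 and C1, C11 and C8, O3 and C4. C4 is the carbonyl carbon of the lactone, bonded to C7, and O3 is its ring oxygen, bonded to C6. The six carbons C1, C7, C8, C11, C6 and C9 form a six-membered ring with two double bonds, C1-C9 and C8-C11. None of the species bears a formal charge, and one molecule of reactant gives two molecules of product.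

Two bonds break, C7-C4 and C6-O3, and these are the two bonds that tie the lactone bridge to the carbon ring. No bond forms between atoms that were unbonded in the reactant. O3-C4 rises to a double bond, and C4 with its two oxygens makes up carbon dioxide. Within the carbon ring, C7-C8, C7-C1, C11-C6 and C6-C9 gain double-bond character, while C8-C11 and C1-C9 lose double-bond character. Neither the dimethylamide group nor the trifluoromethyl group has a bond that changes in the step. What is new in the other product, `CN(C)C(=O)[c:9]1[cH:1][cH:7][cH:8][c:11](C(F)(F)F)[cH:6]1`, is the benzene ring on those six carbons, in which C6 and C7 each bear hydrogen alone and C6 stands between the two substituted carbons C9 and C11.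

B3LYP-D3(BJ)/def2-SVP for energies, geometries and harmonic frequencies alike, an ideal gas at 298.15 K and 1 atm; in this class one molecule passes through the saddle point, and barriers count from the reactant at its lowest located minimum. Added here are the changes in zero-point energy and thermal enthalpy and the entropy term, which is minus the temperature times the change in entropy. 15.2 kcal/mol in electronic energy, 13.3 kcal/mol in free energy: a correction of -1.9 kcal/mol. The entropy term alone comes to -0.2 kcal/mol: a single molecule keeps its translation and nearly all its rotation on the way to the saddle point. In the 163 reactions counted for this class the median correction is -1.9 kcal/mol, four in five from -2.2 kcal/mol to -1.5 kcal/mol; here it lies inside that range. Among these reactions a correction of -1.9 kcal/mol brought the electronic barrier to the one in free energy, within a margin of 0.4 kcal/mol, in at least four cases in five. For this reaction the median correction gives 13.3 kcal/mol, the computed barrier 13.3 kcal/mol: a gap of 0.0 kcal/mol, inside the margin.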